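`OC/[CH:7]=[CH:3]/[O:6][CH2:2][CH:4]=[CH2:9]`

The bonds to be made and broken are two: C7-C9 forms and O6-C2 breaks. In the same step C3-O6 rises to a double bond, C2-C4 rises to a double bond, C7-C3 drops to a single bond and C4-C9 drops to a single bond. The reactant, `OC/[CH:7]=[CH:3]/[O:6][CH2:2][CH:4]=[CH2:9]`, is an open-chain ether with an unsaturated carbon arm on each side of O6. One arm is a two-carbon alkene unit: C3 is bonded to O6 and carries one hydrogen, while C7, its double-bond partner, carries one hydrogen and a hydroxymethyl group. The other arm has three carbons: C2 is a methylene attached to O6, C4 carries one hydrogen, and C9 is the methylene end of the alkene. Read along the chain, the reacting atoms run C7, C3, O6, C2, C4, C9, so the new bond joins the two ends of this chain, and at the transition state these atoms form a ring of six atoms. The hydroxymethyl group on C7 is the one substituent on the reacting atoms; the carbons C3, C2, C4 and C9 bear hydrogens alone. The product, `OC[C@H:7]([CH2:9][CH:4]=[CH2:2])[CH:3]=[O:6]`, is an open-chain aldehyde that also holds a primary alcohol and a terminal alkene. C3 and O6 make up the aldehyde group, and C3 stays attached to C7. C7 is now a saturated stereocentre, drawn with one configuration, and bears a hydrogen, the hydroxymethyl group, the aldehyde carbon C3 and C9. C9 is a methylene that links C7 to C4, and C4 and C2 make up the terminal alkene, with C2 as its methylene end. The hydroxymethyl group thus stays on C7, and the three-carbon arm ends up on carbon, attached through C9.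

As drawn, this reaction is a Claisen-type [3,3]-sigmatropic rearrangement of an allyl vinyl or allyl aryl ether, sulfide or amine; a card of that class is counted over 54 such reactions that we have computed ourselves, each with a path that joins its two ends; all of them are computed here along the path that passes through a boat-shaped saddle point, start from a 1-substituted allyl vinyl ether, and vary in the (E) group on the end carbon of the vinyl part. At ωB97M-V/def2-TZVP//B3LYP-D3(BJ)/def2-SVP in the gas phase, all energies are electronic; a barrier counts from the minimum at the reactant end of the path. On the card the middle eight tenths of the barriers run from 34.3 kcal/mol to 37.4 kcal/mol, around a median of 36.1 kcal/mol. The card's test on itself: each member is left out in turn and given the median of the others; the mean absolute error is 0.9 kcal/mol, and 94% of the estimates lie within two kcal/mol. Made without this reaction, the estimate is 36.0 kcal/mol. The calculation gives a barrier of 36.6 kcal/mol. This barrier lies inside the span in which eight of ten of the card's barriers lie. At 0.6 kcal/mol too low, the estimate's miss is about as large as the card's mean error of 0.9 kcal/mol. At the saddle point, C7-C9: between 2.41 Å and 2.51 Å in eight of ten of the card's reactions, 2.45 Å by the card's estimate, 2.44 Å in the calculation; O6-C2: between 1.98 Å and 2.04 Å in eight of ten of the card's reactions, 2.01 Å by the card's estimate, 2.00 Å in the calculation. The saddle point is central, judged by how far the bond changes have come.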